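The step as drawn, `[H]/N=[C:4]([C:1](C)=O)/[CH:9]=[N:8]/O>>C[C:1](=O)[N:8](O)[CH:9]=[C:4]=N`, starts from a molecule in which the imine carbon C4 carries three groups: the imine nitrogen, double-bonded to C4 and bearing one hydrogen; the acetyl group, attached through its carbonyl carbon C1; and the oxime carbon C9. C9 bears one hydrogen and is double-bonded to the oxime nitrogen N8, which carries a hydroxyl group. C1 bears a methyl group and the carbonyl oxygen, and both stay on it. The reactant is open-chain, and both structures are neutral and drawn without formal charges. Steps of two public data sets, computed anew, with the same pattern of forming, breaking and order-changing bonds between the same elements make up its class. C4 and N8 are linked through C9, so the acetyl group passes from one end of a three-atom chain to the other. The C1-C4 bond breaks and the C1-N8 bond forms. The C4-C9 bond rises to a double bond, and the C9-N8 bond drops to a single bond. No hydrogen changes its atom. At the saddle point, the reacting atoms C1, C4, C9 and N8 form a ring of four atoms. The product, `C[C:1](=O)[N:8](O)[CH:9]=[C:4]=N`, has the acetyl group on N8, which now bears C1, C9 and the hydroxyl group. C4 now bears only C9 and the imine nitrogen, with a double bond on each side, and this cumulated pair makes up a ketenimine unit. Barriers from the minimum at the reactant end of the path, in electronic energy, in the gas phase, on geometries optimised at B3LYP-D3(BJ)/def2-SVP. From M06-2X/def2-TZVP to ωB97M-V/def2-TZVP this step's barrier goes from 71.8 kcal/mol to 71.6 kcal/mol: by -0.2 kcal/mol. Its class, 282 steps computed alike, has a median of -0.1 kcal/mol for that change, with eight of ten from -0.8 kcal/mol to +1.0 kcal/mol: this step lies inside that span. Between M06-2X/def2-TZVP and ωB97M-V/def2-TZVP the class's median move is small, -0.1 kcal/mol: on a next step of this class computed alike it is the allowance that counts: 1.1 kcal/mol around the barrier at M06-2X/def2-TZVP with the median added, as in eight of ten or more of these steps. This step's own sum, 71.7 kcal/mol, misses its barrier at ωB97M-V/def2-TZVP by 0.1 kcal/mol: within the allowance; with nothing added the two barriers lie 0.2 kcal/mol apart; this step is itself among the 282 steps counted.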